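Which bonds have to be made and broken in `C[CH:2](C)[O:7]/[CH:9]=[N:8]/N>>C[CH:2](C)[N:8](N)[CH:9]=[O:7]`, and how high is the barrier of this step? The steps classed with this one are steps that start from one molecule, taken from two public data sets and computed anew; they share one pattern of bonds with it: a carbon-nitrogen bond forms, a carbon-oxygen bond breaks, a carbon-oxygen single bond becomes a double bond and a carbon-nitrogen double bond becomes a single bond. The class takes in which changing bonds share an atom and leaves out all else in a structure; in size the members go up to 9 non-hydrogen atoms.

C2-N8 forms and C2-O7 breaks. C9-O7 rises to a double bond and C9-N8 drops to a single bond. The reactant is an open chain of seven non-hydrogen atoms. C2 is the central carbon of an isopropyl group: it carries two methyl groups, one hydrogen and O7. O7 joins that group to C9, and C9 bears one hydrogen besides O7 and its double bond to N8. N8 carries a terminal amino group, and as drawn O7 and this amino group stand trans across the C9-N8 double bond. At the saddle point C2, O7, C9 and N8 make up a ring of four atoms. The product holds the new carbon-nitrogen bond: N8 now bears the isopropyl group, the amino group and C9, and C9 is a formyl carbon with O7 as its carbonyl oxygen beside its one hydrogen.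

Geometries from B3LYP-D3(BJ)/def2-SVP; on them electronic energies in the gas phase, barriers from the minimum at the reactant end of the path. 54.3 kcal/mol at B3LYP/def2-SVP, 53.3 kcal/mol at B3LYP-D3(BJ)/def2-SVP: this step's barrier moves by -1.0 kcal/mol between the two. Of its class 50 steps are computed alike: for them that move has a median of -0.5 kcal/mol, and eight of ten lie between -1.0 kcal/mol and -0.1 kcal/mol: this step lies at the lower edge of that span. In the median the class hardly moves, by -0.5 kcal/mol: what matters is the allowance; the barrier at B3LYP-D3(BJ)/def2-SVP of a next step computed alike is estimated by its barrier at B3LYP/def2-SVP with the class's median added, give or take 0.5 kcal/mol: in the class itself that held for eight of ten or more of the steps. Left as it stands, this step's 54.3 kcal/mol at B3LYP/def2-SVP lies 1.0 kcal/mol from its barrier at B3LYP-D3(BJ)/def2-SVP; once the median is added the distance is 0.5 kcal/mol (the sum: 53.8 kcal/mol): within the allowance. The 50 steps counted include this step.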